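What barrier and what reaction energy does the calculation give for this addition, and how far do those numbers differ from one level of theory to another?

The step as drawn is `[CH:4]#[N+:2][S-:8].C[C:3]1=[CH:1]CCC1=O>>C[C@@:3]12C(=O)CC[C@@H:1]1[S:8][N:2]=[CH:4]2`. In `[CH:4]#[N+:2][S-:8]`, C4 carries one hydrogen and a triple bond to N2, and N2 is bonded to S8, with a positive formal charge on N2 and a negative formal charge on S8. In `C[C:3]1=[CH:1]CCC1=O`, a double bond joins the ring atoms C3 and C1. C3 carries a methyl group and is bonded to the ketone carbon, while C1 carries one hydrogen and is bonded to a ring methylene group. Two bonds form, C4-C3 and S8-C1, and the product `C[C@:3]12[CH:4]=[N:2][S:8][C@H:1]1CCC2=O` contains a new five-membered ring of C3, C4, N2, S8 and C1, fused to the old ring at C3-C1. C3-C1 drops to a single bond, and C4-N2 is drawn as a double bond in the product.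

As drawn, from left to right, this step is a 1,3-dipolar cycloaddition of a nitrile sulfide to an alkene.

The saddle point and the minima on both sides were optimised at B3LYP-D3(BJ)/def2-SVP, and every other level here is a single point on those geometries. How high does the saddle point stand, and how much energy does the step release? Unless something else is named, an energy here is an electronic energy at B3LYP-D3(BJ)/def2-SVP in the gas phase, and a barrier is counted from the separated molecules. For the saddle point the calculation gives a 3.4 kcal/mol barrier in electronic energy above the separated molecules at B3LYP-D3(BJ)/def2-SVP in the gas phase. Between the two sides stands a -40.2 kcal/mol reaction energy in electronic energy between the separate, relaxed molecules of the two sides at B3LYP-D3(BJ)/def2-SVP in the gas phase.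

Now one basis set after another: what does B3LYP-D3(BJ)/def2-TZVP give on those geometries? On those geometries the calculation yields a 5.9 kcal/mol barrier in electronic energy above the separated molecules at B3LYP-D3(BJ)/def2-TZVP//B3LYP-D3(BJ)/def2-SVP in the gas phase. For the two sides it yields a -37.2 kcal/mol reaction energy in electronic energy between the separate, relaxed molecules of the two sides at B3LYP-D3(BJ)/def2-TZVP//B3LYP-D3(BJ)/def2-SVP in the gas phase. In electronic energy in the gas phase, the change from B3LYP-D3(BJ)/def2-SVP to B3LYP-D3(BJ)/def2-TZVP//B3LYP-D3(BJ)/def2-SVP raises the barrier, counted from the separated molecules, by 2.5 kcal/mol.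

Then one functional after another: what does PBE0-D3(BJ)/def2-SVP give on the same geometries? On the same geometries the calculation arrives at a 2.2 kcal/mol barrier in electronic energy above the separated molecules at PBE0-D3(BJ)/def2-SVP//B3LYP-D3(BJ)/def2-SVP in the gas phase. For the two sides it comes to a -48.9 kcal/mol reaction energy in electronic energy between the separate, relaxed molecules of the two sides at PBE0-D3(BJ)/def2-SVP//B3LYP-D3(BJ)/def2-SVP in the gas phase. In electronic energy in the gas phase, the change from B3LYP-D3(BJ)/def2-SVP to PBE0-D3(BJ)/def2-SVP//B3LYP-D3(BJ)/def2-SVP lowers the barrier, counted from the separated molecules, by 1.2 kcal/mol. Outside that comparison, ωB97M-V/def2-TZVP, which benchmarks usually find more accurate, gives this step a reaction energy of -47.4 kcal/mol on the same geometries. ωB97M-V/def2-TZVP also gives this step a barrier of 7.5 kcal/mol, though there it is not clearly the better level.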